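Notes to self on the azetine opening. What the forecaster could see: the two drawn structures, the list of bonds that change, the level and the medium. What it could not see: any number of the calculation.

The structures. The reactant is `C[N:2]1[C:3](N)(N)[C:7](C)=[C:8]1C`, a ring of four atoms: N2, C3, C7 and C8. N2 carries a methyl group, C3 carries two amino groups, and C7 and C8 carry one methyl group each. The product is `C/[N:2]=[C:8](/C)[C:7](C)=[C:3](N)N`, an open chain. Between the two pictures C3-N2 breaks. C3-C7 rises to a double bond, C8-C7 drops to a single bond, and C8-N2 rises to a double bond. The reacting atoms at the saddle point are the same four ring atoms.

The forecast, in brief. The forecaster pictured the step as a four-electron electrocyclic opening, the nitrogen relative of a cyclobutene opening. The forecaster reasoned that the two amino groups on C3 would stabilise positive character there as the breaking bond stretches, and that N2 would take up the matching negative character. It reasoned that such a polarised opening should cost less than the opening of a ring without these groups, so it expected the barrier to be pulled down from the intrinsic cost of the ring opening. The forecaster thought that the product would be a stabilised conjugated chain, and that the step should release energy. The forecaster argued that an energy-releasing step with a stabilised, polar transition state should reach that state with the breaking bond stretched only moderately. It therefore expected an early transition state, and it expected a correspondingly short breaking distance.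

Now the calculation, geometry first. The saddle point shows C3-N2 measuring 2.34 Å at the transition state. A note on terms for what comes next: by bond order is meant the Wiberg bond order in the IAO basis, by charge the IAO charge, at B3LYP-D3(BJ)/def2-SVP on the data set's geometries. The breaking bond keeps a C3-N2 bond order of 0.29 at the transition state, and on its share of the change: C3-N2 has made 70% of its change in bond order. The other three ring bonds show a C3-C7 bond order of 1.07, a C8-C7 bond order of 1.58 and a C8-N2 bond order of 1.26. On the two atoms of the breaking bond the calculation gives a charge of 0.31 e on C3 and a charge of -0.49 e on N2.

Next the energies, and the convention for them: the level is B3LYP-D3/TZVP in the gas phase and the energies are given in electronic energy, unless something else is named; a barrier is counted from the reactant as the data set optimised it on its own. The RGD1 data set gives the energies, at B3LYP-D3/TZVP; ours, on the set's geometries, are the bond orders and charges, at B3LYP-D3(BJ)/def2-SVP; the set assigned the saddle point to this reaction with a trained classifier, and it reports no path followed from it at a DFT level. The data set lists this step in the opposite direction: the side told here as the reactant is the one that it lists as the product, and the barrier told here is counted from the data set's own energies of the saddle point and of that side. For the opening the calculation gives a 23.0 kcal/mol barrier in electronic energy at B3LYP-D3/TZVP in the gas phase (above the reactant as the data set optimised it on its own). Between the two sides it gives a -20.7 kcal/mol reaction energy in electronic energy at B3LYP-D3/TZVP in the gas phase (between the molecules of the two sides, each as the data set optimised it on its own). For the way back, closing the ring again, it gives a reverse barrier in electronic energy at B3LYP-D3/TZVP in the gas phase (above the product as the data set optimised it on its own) that comes to 43.7 kcal/mol.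

Then the verdicts, item by item. On the barrier: the blind forecast of 19.0 kcal/mol for the barrier in electronic energy at B3LYP-D3/TZVP in the gas phase (above the reactant as the data set optimised it on its own) was 4.0 kcal/mol too low. On the position of the transition state: the blind forecast that the transition state would be early does not hold: the transition state is late. On the breaking bond: the blind forecast of 2.02 Å for C3-N2 at the transition state was 0.32 Å too short.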